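`N#Cc1ccc(S[C:9]([O:1][CH2:4][CH:8]=[CH2:3])=[S:6])cc1`

A: The ring to watch has six atoms, O1, C4, C8, C3, S6 and C9, and it belongs to this step: `N#Cc1ccc(S[C:9]([O:1][CH2:4][CH:8]=[CH2:3])=[S:6])cc1>>N#Cc1ccc(S[C:9](=[O:1])[S:6][CH2:3][CH:8]=[CH2:4])cc1`.

B: Read it off the drawing. What changes around that ring?

A: In the reactant, O1 carries the three-carbon chain C4, C8, C3, and S6 is doubly bonded to C9. In the product, the chain hangs from S6 through C3. So S6-C3 forms and O1-C4 breaks.

B: And the multiple bonds as drawn?

A: C9-O1 rises to a double bond and S6-C9 drops to a single bond. C4-C8 rises to a double bond and C8-C3 drops to a single bond. The second sulfur, with its benzene ring and cyano group, stays on C9 outside the ring of six. The step drawn here, read from left to right, is a concerted [3,3] rearrangement of an O-allylic thiono compound to the S-allylic thiolo compound.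

B: Then the questions. How high is the saddle point of this step? Is that height one number or several? What happens to it when the kind of energy changes, and when the level changes? Where does the step end?

A: What follows is electronic energy at ωB97M-V/def2-TZVP on geometries from B3LYP-D3(BJ)/def2-SVP in the gas phase wherever nothing else is named, with each barrier counted from the reactant at its lowest located minimum. The calculation finds a barrier in electronic energy above the reactant at its lowest located minimum at ωB97M-V/def2-TZVP//B3LYP-D3(BJ)/def2-SVP in the gas phase that comes to 29.5 kcal/mol.

B: Now the zero-point energy.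

A: Next comes a barrier in electronic energy with zero-point energy above the reactant at its lowest located minimum at ωB97M-V/def2-TZVP//B3LYP-D3(BJ)/def2-SVP in the gas phase that comes to 28.2 kcal/mol.

B: Enthalpy?

A: Here the calculation has a barrier in enthalpy above the reactant at its lowest located minimum at ωB97M-V/def2-TZVP//B3LYP-D3(BJ)/def2-SVP in the gas phase that comes to 27.9 kcal/mol.

B: And free energy, with every mode harmonic?

A: That step of the ladder is a barrier in free energy (harmonic, 1 atm) above the reactant at its lowest located minimum at ωB97M-V/def2-TZVP//B3LYP-D3(BJ)/def2-SVP in the gas phase that comes to 29.1 kcal/mol.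

B: Now the low modes.

A: Their treatment brings a barrier in free energy (low modes after Grimme, 1 atm) above the reactant at its lowest located minimum at ωB97M-V/def2-TZVP//B3LYP-D3(BJ)/def2-SVP in the gas phase that comes to 28.7 kcal/mol.

B: What is the standard state in all this?

A: The standard state fixes the concentration at which a dissolved species enters a free energy. The harmonic count gives a barrier in free energy (harmonic, 1 M) above the reactant at its lowest located minimum at ωB97M-V/def2-TZVP//B3LYP-D3(BJ)/def2-SVP in the gas phase that comes to 29.1 kcal/mol. The count with treated low modes gives a barrier in free energy (low modes after Grimme, 1 M) above the reactant at its lowest located minimum at ωB97M-V/def2-TZVP//B3LYP-D3(BJ)/def2-SVP in the gas phase that comes to 28.7 kcal/mol.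

B: Keep the structures and change the level. What then?

A: Keeping the structures of the saddle point and of the minima on both sides as B3LYP-D3(BJ)/def2-SVP gave them, the barrier in electronic energy above the reactant at its lowest located minimum in the gas phase is 24.5 kcal/mol at B3LYP-D3(BJ)/def2-SVP, 29.2 kcal/mol at M06-2X/6-311+G(d,p), 27.8 kcal/mol at PBE0-D3(BJ)/def2-SVP, 30.0 kcal/mol at ωB97X-D/def2-TZVP and 29.5 kcal/mol at ωB97M-V/def2-TZVP.

B: And each of them against the level of the geometries?

A: Going from B3LYP-D3(BJ)/def2-SVP to M06-2X/6-311+G(d,p)//B3LYP-D3(BJ)/def2-SVP, in electronic energy in the gas phase, raises the barrier, counted from the reactant at its lowest located minimum, by 4.7 kcal/mol.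

B: The next one?

A: Going from B3LYP-D3(BJ)/def2-SVP to PBE0-D3(BJ)/def2-SVP//B3LYP-D3(BJ)/def2-SVP, in electronic energy in the gas phase, raises the barrier, counted from the reactant at its lowest located minimum, by 3.3 kcal/mol.

B: And the third?

A: Going from B3LYP-D3(BJ)/def2-SVP to ωB97X-D/def2-TZVP//B3LYP-D3(BJ)/def2-SVP, in electronic energy in the gas phase, raises the barrier, counted from the reactant at its lowest located minimum, by 5.5 kcal/mol.

B: Where does the step lead?

A: The step shows a reaction energy in electronic energy between the minima at the two ends of the path at B3LYP-D3(BJ)/def2-SVP in the gas phase that comes to -19.1 kcal/mol. The step closes with a reaction energy in electronic energy between the minima at the two ends of the path at ωB97M-V/def2-TZVP//B3LYP-D3(BJ)/def2-SVP in the gas phase that comes to -20.5 kcal/mol.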